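Student: Where on its path does the saddle point of this step lie, and how does that place stand among steps of its kind?

Tutor: Start with the groups on the reacting atoms, which can be read straight off the drawing: `Cl[C:4]#[N+:8][O-:9].C[C:3](C)=[CH:1]Cl>>C[C:3]1(C)[O:9][N:8]=[C:4](Cl)[C@H:1]1Cl`. On the left, C4 bears a chlorine atom and a triple bond to N8, and N8 is joined to O9. N8 carries the formal plus charge and O9 the formal minus charge. On the right stands the alkene, with its double bond between C1 and C3. C1 bears one chlorine atom and one hydrogen, while C3 bears two methyl groups and no hydrogen. So the two ends of this double bond are drawn with different groups, and a chlorine atom sits on one reacting carbon of each molecule.

As drawn, from left to right, this step is a 1,3-dipolar cycloaddition of a nitrile oxide to an alkene.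

Now take the bonds one at a time. C4-C1 is a new bond, and it joins the two carbons that carry chlorine. O9-C3 is a new bond too, and it joins the oxygen to the carbon with the two methyl groups. Two bonds form in this way. C4-N8 drops to a double bond, and C1-C3 drops to a single bond.

The product is a five-membered ring that runs through C3, O9, N8, C4 and C1 and closes back on C3. Each group stays where it was drawn. C4 keeps its chlorine atom, C1 keeps its chlorine atom and its hydrogen, and C3 keeps both methyl groups. The two chlorine-bearing carbons are now neighbours in the ring, and the carbon with the two methyl groups is bonded to the ring oxygen. C1 has four different neighbours, and the product is drawn with one defined configuration there. The formal charges of the left-hand molecule are gone from the drawn product.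

At the saddle point, the reacting atoms form a ring of five atoms. Your question concerns how much of C4-C1 and O9-C3 exists at that point, and a path followed from the saddle point down to both ends can tell us that.

Energies are electronic, at B3LYP-D3(BJ)/def2-SVP in the gas phase, counted from the complex of the two partners; how far a bond has come means the share made of its change in Wiberg bond order between the path's two ends. 12.8 kcal/mol is the barrier, -46.0 kcal/mol the reaction energy. At the saddle point C4-C1 measures 2.26 Å (bond order 0.25) and O9-C3 measures 2.44 Å (bond order 0.17). At the saddle point the two forming bonds have come 22% of their way on the mean; its class, 1,461 steps computed alike, has a median of 26%, with eight of ten from 21% to 31%: this step lies at the lower edge of that span, within a point of its end. Up to a reaction energy of -34.6 kcal/mol, their median, these steps make up the more downhill half, with saddle points at a median of 24%; the other half at 29%: in this class the bonds have come less far at the saddle points of the more downhill steps; this step is of the more downhill half. Three classes, computed alike and ordered by their median reaction energies, each with that median and, behind it, the median of how far the bonds have come at its saddle points: this step's class, 1,461 steps: -34.6 kcal/mol, 26%; a transfer of two hydrogens from formic acid to a carbonyl group, drawn as one step, 66 steps: -17.7 kcal/mol, 42%; a 1,5-shift of an acyl group between the two oxygens of an enol ester of a 1,3-dicarbonyl compound, 73 steps: +0.3 kcal/mol, 50%. A next step of this step's class has 5 points to allow for around the class's median: eight of ten or more of its steps keep within that; less far the more downhill that next step is. For steps of this kind the more reliable ωB97M-V/def2-TZVP puts the reaction energy about 10 kcal/mol lower than B3LYP-D3(BJ)/def2-SVP does, which would make it about -56 kcal/mol for this step. At ωB97M-V/def2-TZVP the median reaction energy for this step's class would be about -45 kcal/mol in place of -34.6 kcal/mol.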